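`CC(=O)[N-:2][N+:3](C)=[CH2:8].C[CH:9]=[CH2:1]>>CC(=O)[N:2]1[N:3](C)[CH2:8][CH2:1][C@H:9]1C`

`CC(=O)[N-:2][N+:3](C)=[CH2:8].N#C[CH:9]=[CH2:1]>>CC(=O)[N:2]1[N:3](C)[CH2:8][CH2:1][C@@H:9]1C#N`

The two reactions shown share their class: either one, taken from left to right as drawn, is a 1,3-dipolar cycloaddition of an azomethine imine to an alkene.

The two reactions differ in one group: C9 of the alkene carries a methyl group in the methyl member and a cyano group in the cyano member. On the left-hand side of each member stand two separate molecules. One is the azomethine imine: an acetyl group sits on N2, which bears a formal negative charge, and N3, with a formal positive charge, carries a methyl group and is doubly bonded to the methylene carbon C8. The other is the alkene, whose double bond C1-C9 joins a methylene end, C1, to C9. On the right-hand side of each member stands one uncharged molecule, and it contains a five-membered ring. This product has two new bonds, C8-C1 and N2-C9. C8-N3 drops to a single bond, and C1-C9 drops to a single bond. The formal charges on N2 and N3 are gone. The varied group stands directly on C9, an atom whose bonds change: at the left on an alkene carbon, at the right on the ring carbon joined to N2 and C1.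

A difference of 1.0 kcal/mol or less is too close to call; above that, the lower reaction energy is the more negative or less positive one; only the medium changes; the reaction energies stay electronic and at B3LYP-D3(BJ)/def2-SVP; in the solvent model no structure is relaxed again: reactants and products stand as optimised in the gas phase; a reaction energy is, for both members, the difference between the separate, relaxed molecules of the two sides, left-hand side subtracted from right-hand side. The methyl member's reaction energy in the gas phase amounts to -49.0 kcal/mol, the cyano member's to -42.1 kcal/mol: a difference of 6.9 kcal/mol, and the methyl member lies lower. The reaction energies in a conductor-like polarizable continuum model of toluene are -47.5 kcal/mol (the methyl member) and -41.2 kcal/mol (the cyano member); the methyl member's reaction energy is the lower of the two, by 6.3 kcal/mol. The difference, the cyano member's reaction energy less the methyl member's, is what a formal exchange would cost or give: the cyano member's reaction forwards together with the methyl member's backwards. The methyl member's reaction energy shifts by +1.5 kcal/mol between the gas phase and the conductor-like model of toluene; the cyano member's shifts by +0.9 kcal/mol; with its sign, the difference is +6.9 kcal/mol before and +6.3 kcal/mol after the change, 0.6 kcal/mol apart. From 146 reactions of this class 113 pairs were formed and counted: the median shift of a reaction energy is 2.3 kcal/mol in size, the median change of a difference 0.5 kcal/mol; eight in ten differences change by 0.8 kcal/mol or less; for the 82 pairs that can be ranked in the gas phase, the ranking in the conductor-like model of toluene is the same in 75, reversed in none and too close to call in 7; this pair is part of that count. If a further pair from the class is to be judged, estimate the difference in the conductor-like model of toluene by the one in the gas phase; eight times out of ten the two lie within 0.8 kcal/mol; of the 82 ranked pairs the ranking survives in 75; single reaction energies are shifted at least twice as much, 2.3 kcal/mol against 0.5 kcal/mol in the median; what is measured is the change of medium, not the error of the continuum model. In this pair the difference changes by 0.6 kcal/mol, within the rule's 0.8 kcal/mol; the ranking is the same both times: the methyl member lies lower in the gas phase and in the conductor-like model of toluene.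

How often such an estimate holds was counted on some computed cases of the class; for further cases it may hold less often.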